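The question is this: what barriers do the four paths from `C=CC(=C)Br` and `C=C(Br)C(=O)OC` show, and how do their transition states differ?

All four paths share the same starting structures and the same kind of change. The diene `Br[C:3]([CH:2]=[CH2:5])=[CH2:1]` carries bromine on C3, and its two methylene ends are C1 and C5. The alkene `COC(=O)[C:6](Br)=[CH2:9]` carries bromine and the ester group on C6, and its methylene end is C9. On every path two carbon-carbon bonds form and a six-membered ring closes. The old double bonds C5-C2, C3-C1 and C6-C9 each drop to a single bond, and C2-C3 rises to a double bond.

The fork lies in which ends meet. The para paths join C5 to C6 and C1 to C9, as in `Br[C:3]([CH:2]=[CH2:5])=[CH2:1].COC(=O)[C:6](Br)=[CH2:9]>>COC(=O)[C@:6]1(Br)[CH2:5][CH:2]=[C:3](Br)[CH2:1][CH2:9]1`. The two ring carbons that bear bromine, C3 and C6, then stand para to each other. The meta paths join C5 to C9 and C1 to C6, as in `Br[C:3]([CH:2]=[CH2:5])=[CH2:1].COC(=O)[C:6](Br)=[CH2:9]>>COC(=O)[C@@:6]1(Br)[CH2:1][C:3](Br)=[CH:2][CH2:5][CH2:9]1`, and C3 and C6 stand meta. Each of these two ways goes by two names, endo and exo. The endo para path ends in `COC(=O)[C@]1(Br)CC=C(Br)CC1`, the exo para path in `COC(=O)[C@@]1(Br)CC=C(Br)CC1`, the endo meta path in `COC(=O)[C@]1(Br)CCC=C(Br)C1` and the exo meta path in `COC(=O)[C@@]1(Br)CCC=C(Br)C1`. Within each pairing the endo and exo products are drawn as mirror images, but the hand drawn is arbitrary, as each path gives both enantiomers.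

Three questions are open. How far has each new bond come at each transition state? How high is each barrier? Can the four barriers name a winner?

For the progress of the bonds, bond orders are Wiberg bond orders in the IAO basis, at B3LYP-D3(BJ)/def2-SVP. Start with the endo para path, where the optimised structure has 2.63 Å for C5-C6 and 2.02 Å for C1-C9 at the transition state of the endo para path. As for how far each bond has come, C5-C6 has made 19% of its change in bond order, and C1-C9 has made 48% of its change in bond order. For the energies, unless something else is named, an energy here is an electronic energy at ωB97M-V/def2-TZVP on geometries from B3LYP-D3(BJ)/def2-SVP in the gas phase, and a barrier is counted from the separated molecules. This path has a barrier on the endo para path of 16.3 kcal/mol in electronic energy above the separated molecules at ωB97M-V/def2-TZVP//B3LYP-D3(BJ)/def2-SVP in the gas phase.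

The exo para path comes next, with 2.61 Å for C5-C6 and 2.03 Å for C1-C9 at the transition state of the exo para path. In the calculation, C5-C6 has made 20% of its change in bond order, and C1-C9 has made 48% of its change in bond order. Its saddle point comes with a barrier on the exo para path of 17.0 kcal/mol in electronic energy above the separated molecules at ωB97M-V/def2-TZVP//B3LYP-D3(BJ)/def2-SVP in the gas phase.

Now the other pairing of the ends. The endo meta path shows 2.07 Å for C5-C9 and 2.49 Å for C1-C6 at the transition state of the endo meta path. Here C5-C9 has made 45% of its change in bond order, and C1-C6 has made 24% of its change in bond order. The energy of this structure gives a barrier on the endo meta path of 16.7 kcal/mol in electronic energy above the separated molecules at ωB97M-V/def2-TZVP//B3LYP-D3(BJ)/def2-SVP in the gas phase.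

The exo meta path has 2.07 Å for C5-C9 and 2.50 Å for C1-C6 at the transition state of the exo meta path. On this path, C5-C9 has made 45% of its change in bond order, and C1-C6 has made 25% of its change in bond order. Its saddle point stands at a barrier on the exo meta path of 17.9 kcal/mol in electronic energy above the separated molecules at ωB97M-V/def2-TZVP//B3LYP-D3(BJ)/def2-SVP in the gas phase.

Now the verdict, beginning with the two endo paths. The barrier in electronic energy above the separated molecules at ωB97M-V/def2-TZVP//B3LYP-D3(BJ)/def2-SVP in the gas phase of the endo para path and that of the endo meta path lie 0.4 kcal/mol apart, which counts as about the same. The endo para path and the endo meta path lie too close to name a winner. Across the four paths, the calculation has a range of 1.6 kcal/mol between the lowest and the highest value of the barrier in electronic energy above the separated molecules at ωB97M-V/def2-TZVP//B3LYP-D3(BJ)/def2-SVP in the gas phase in the series.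

What about the endo and exo names within each pairing? For the para pair, the barrier in electronic energy above the separated molecules at ωB97M-V/def2-TZVP//B3LYP-D3(BJ)/def2-SVP in the gas phase on the exo para path, 17.0 kcal/mol, and that on the endo para path, 16.3 kcal/mol, are about the same. For the meta pair, the barrier in electronic energy above the separated molecules at ωB97M-V/def2-TZVP//B3LYP-D3(BJ)/def2-SVP in the gas phase on the exo meta path, 17.9 kcal/mol, is higher than that on the endo meta path, 16.7 kcal/mol.

And the products of the four paths? In rising order of the reaction energy in electronic energy between the separate, relaxed molecules of the two sides at ωB97M-V/def2-TZVP//B3LYP-D3(BJ)/def2-SVP in the gas phase: the endo para path, -51.7 kcal/mol, and the endo meta path, -51.5 kcal/mol, and the exo meta path, -51.5 kcal/mol, and the exo para path, -51.1 kcal/mol, about the same. Enantiomers are equal in energy, so the gap between the endo para and exo para reaction energies can only come from the conformers computed.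

Which bond has come further on each path? For the para pair, at the transition state of the endo para path, C5-C6 is less advanced than C1-C9, and at the transition state of the exo para path, C5-C6 is less advanced than C1-C9. For the meta pair, C5-C9 is further along than C1-C6 at the transition state of the endo meta path, and at the transition state of the exo meta path, C5-C9 is further along than C1-C6.

Where on the way to the products do these saddle points stand? The transition state is early in all four paths.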